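Start with what hangs on the reacting atoms. In `CC(C)(C)[C@@H:4]([CH:9]=[CH2:7])[O:8][C:5]#[N:1]` the carbon C4 carries three different things: a tert-butyl group, the vinyl group made of C9 and C7, and the oxygen O8 of a cyanate. O8 is tied to the carbon C5, and C5 ends in the triply bonded nitrogen N1. C7 is an unsubstituted methylene end. In the product `CC(C)(C)/[CH:4]=[CH:9]\[CH2:7][N:1]=[C:5]=[O:8]` the heteroatom unit has moved to the other end of the allyl chain and is turned round, so that nitrogen is now the atom attached to carbon.

The bookkeeping is short. N1-C7 forms. O8-C4 breaks. C4-C9 rises to a double bond, and C9-C7 drops to a single bond. C5-O8 rises to a double bond, while N1-C5 drops to a double bond. The reacting atoms N1, C5, O8, C4, C9 and C7 form a ring of six atoms at the transition state.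

What would one expect from the drawings alone? The forecaster reasoned that the isocyanate should be much the more stable arrangement of the three atoms, so that the step should release a good deal of energy. From this the forecaster inferred that the transition state should look like the reactant and lie early. The forecaster argued that a cyclic shift of this kind should go without a catalyst, and that its barrier should stay below the cost of simply pulling a bond apart. The forecaster thought that the tert-butyl group on C4 would support a developing positive charge there as the oxygen leaves. It reasoned that the cyanate nitrogen would be a weak nucleophile, so that the oxygen-carbon bond should give way before the nitrogen-carbon bond closes. No intermediate was expected, only a single continuous motion through one transition state.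

Now to the computed path, with two conventions stated up front. On the energies, barriers are counted from the minimum at the reactant end of the path; unless something else is named they are given in electronic energy, in the gas phase, at B3LYP-D3(BJ)/def2-SVP. On the bonds, by bond order is meant the Wiberg bond order in the IAO basis.

The place to look is the top of the profile, at the gap between O8 and C4 and the gap between N1 and C7: 39% into the stretch of the path in which the bonds change, the electronic energy at B3LYP-D3(BJ)/def2-SVP in the gas phase stands at 15.1 kcal/mol above the minimum at the reactant end of the path; N1-C7 is 2.43 Å long (bond order 0.18), O8-C4 is 2.08 Å long (0.31). For the step as a whole the calculation shows a barrier in electronic energy above the minimum at the reactant end of the path at B3LYP-D3(BJ)/def2-SVP in the gas phase that comes to 15.1 kcal/mol. With the second method on the same geometry one finds a barrier in electronic energy above the minimum at the reactant end of the path at ωB97M-V/def2-TZVP//B3LYP-D3(BJ)/def2-SVP in the gas phase that comes to 20.0 kcal/mol. As to the height, the blind forecast of 22.0 kcal/mol for the barrier in electronic energy above the minimum at the reactant end of the path at B3LYP-D3(BJ)/def2-SVP in the gas phase came out 6.9 kcal/mol too high.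

Where on the way does this top stand? The blind forecast that the transition state would be early does not hold: judged by how far the bond changes have come, the transition state is central.

Which of the two sigma bonds moves sooner? Regarding the sequence, the forecast that O8-C4 would change before N1-C7 along the path holds: along the path N1-C7 lags behind O8-C4.

Is there any resting place between the two ends? The forecast that the path would run in one stage holds: the path runs in one stage.

What remains is the product end, where the thing to check is the nitrogen at C7 and the distance of the oxygen from C4: 99% into the stretch of the path in which the bonds change, the electronic energy at B3LYP-D3(BJ)/def2-SVP in the gas phase stands at 13.4 kcal/mol below the minimum at the reactant end of the path; N1-C7 is 1.52 Å long (bond order 0.88), O8-C4 is 2.74 Å long (0.01).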